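`N#CC[N:8]=[N+:6]=[N-:7].c1coc([C:4]#[CH:1])n1`

I start with the drawing. On the azide, N7 is the terminal nitrogen with the formal minus charge, N6 is the central nitrogen with the formal plus charge, and N8 is the nitrogen bonded to carbon. N8 carries a methylene group, and that methylene carries a cyano group. On the alkyne, C1 is the terminal carbon with its one hydrogen. C4 carries a five-membered ring with one oxygen and one nitrogen, attached through the ring carbon between those two atoms.

I write the step out: `N#CC[N:8]=[N+:6]=[N-:7].c1coc([C:4]#[CH:1])n1>>N#CC[n:8]1[n:6][n:7][c:4](-c2ncco2)[cH:1]1`.

The step drawn here, read from left to right, is a 1,3-dipolar cycloaddition of an azide to an alkyne.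

Two bonds form, N8-C1 and N7-C4. So N8 goes to the terminal carbon, and N7 goes to the carbon that carries the ring. In the product, C4 still carries that ring and C1 still carries its hydrogen. At the saddle point, N8, N6, N7, C4 and C1 form a ring of five atoms.

Now I fix where the structures come from. The saddle point and the minima on both sides were optimised at B3LYP-D3(BJ)/def2-SVP. Every other level I use is a single point on those geometries.

Two questions stay open. How high does the saddle point stand? How much does that height differ from level to level?

I settle the convention. Unless something else is named, barriers are counted from the separated molecules and given in electronic energy, in the gas phase, at B3LYP-D3(BJ)/def2-SVP.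

I want the shifts before the barriers. I take the levels one functional after another, one basis set after another. B3LYP/6-31G(d) comes up first. Going from B3LYP-D3(BJ)/def2-SVP to B3LYP/6-31G(d)//B3LYP-D3(BJ)/def2-SVP, in electronic energy in the gas phase, raises the barrier, counted from the separated molecules, by 3.9 kcal/mol.

Next functional, first basis set. Going from B3LYP-D3(BJ)/def2-SVP to PBE0-D3(BJ)/def2-SVP//B3LYP-D3(BJ)/def2-SVP, in electronic energy in the gas phase, moves the barrier, counted from the separated molecules, by 0.4 kcal/mol: the two values count as about the same.

Same functional, second basis set. Going from B3LYP-D3(BJ)/def2-SVP to PBE0-D3(BJ)/def2-TZVP//B3LYP-D3(BJ)/def2-SVP, in electronic energy in the gas phase, raises the barrier, counted from the separated molecules, by 2.9 kcal/mol.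

Another functional, first basis set. Going from B3LYP-D3(BJ)/def2-SVP to ωB97X-D/def2-SVP//B3LYP-D3(BJ)/def2-SVP, in electronic energy in the gas phase, raises the barrier, counted from the separated molecules, by 3.6 kcal/mol.

Its second basis set comes last. Going from B3LYP-D3(BJ)/def2-SVP to ωB97X-D/def2-TZVP//B3LYP-D3(BJ)/def2-SVP, in electronic energy in the gas phase, raises the barrier, counted from the separated molecules, by 7.7 kcal/mol.

That done, I turn to the barriers themselves, in the same order of levels. On the geometries optimised at B3LYP-D3(BJ)/def2-SVP, the saddle point's and those of the minima on both sides, the barrier in electronic energy above the separated molecules in the gas phase comes to 14.1 kcal/mol at B3LYP-D3(BJ)/def2-SVP, 18.0 kcal/mol at B3LYP/6-31G(d), 13.7 kcal/mol at PBE0-D3(BJ)/def2-SVP, 17.0 kcal/mol at PBE0-D3(BJ)/def2-TZVP, 17.7 kcal/mol at ωB97X-D/def2-SVP and 21.8 kcal/mol at ωB97X-D/def2-TZVP.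

One question remains. How far apart do the two sides of the arrow lie? The calculation starts me off with a reaction energy of -76.5 kcal/mol at B3LYP-D3(BJ)/def2-SVP in the gas phase, in electronic energy, between the separate, relaxed molecules of the two sides. Then comes a reaction energy of -72.4 kcal/mol at B3LYP/6-31G(d)//B3LYP-D3(BJ)/def2-SVP in the gas phase, in electronic energy, between the separate, relaxed molecules of the two sides. I write down a reaction energy of -86.3 kcal/mol at PBE0-D3(BJ)/def2-SVP//B3LYP-D3(BJ)/def2-SVP in the gas phase, in electronic energy, between the separate, relaxed molecules of the two sides. Beside it goes a reaction energy of -79.9 kcal/mol at PBE0-D3(BJ)/def2-TZVP//B3LYP-D3(BJ)/def2-SVP in the gas phase, in electronic energy, between the separate, relaxed molecules of the two sides. Next stands a reaction energy of -83.7 kcal/mol at ωB97X-D/def2-SVP//B3LYP-D3(BJ)/def2-SVP in the gas phase, in electronic energy, between the separate, relaxed molecules of the two sides. I finish with a reaction energy of -75.7 kcal/mol at ωB97X-D/def2-TZVP//B3LYP-D3(BJ)/def2-SVP in the gas phase, in electronic energy, between the separate, relaxed molecules of the two sides.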